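`C[C@H:7]1[O:6][C:1](=O)[CH2:8][CH:3]=[C:9]1c1ccc(Br)cc1`

Let us start at the board with what sits around the reacting atoms. C7 carries a methyl group and is joined to O6 and C9. C9 carries the bromophenyl ring, and its neighbour C3 holds a single hydrogen. C1 is a carbonyl carbon bonded to O6 and to C8, and C8 is a methylene group linking C1 to C3. We write the step down as drawn: `C[C@H:7]1[O:6][C:1](=O)[CH2:8][CH:3]=[C:9]1c1ccc(Br)cc1>>C/[CH:7]=[C:9](\c1ccc(Br)cc1)[CH:3]=[CH2:8].O=[C:1]=[O:6]`. As drawn, from left to right, this step is a retro-hetero-Diels-Alder loss of carbon dioxide from a 3,6-dihydro-2-pyranone to a diene.

Two bonds break, C8-C1 and C7-O6. Reading the two sides of the drawing against each other, we see that C3-C9 drops to a single bond. C9-C7 and C8-C3 each rise to a double bond, and O6-C1 rises to a double bond in carbon dioxide.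

Let us hear what a forecaster would make of these structures. From the structures one would expect a single transition state and a path in one stage, and the bond changes should be uneven. The forecaster reasoned that stretching C7-O6 would build positive character at C7, and mistakenly took it to spread over C9 and C3 and into the aryl ring; resonance shares it only with C3, since C9, which carries the aryl ring, is the middle carbon of the allyl unit. Although C8 is allylic too, and a charge there can spread to C9 and into the aryl ring, the forecaster mistakenly thought that C8-C1 would have no comparable way to relieve a partial charge. It therefore expected C7-O6 to lead along the path. The forecaster reasoned that the products should lie above the reactant in electronic energy and that the transition state should be central. The forecaster reasoned that the barrier would be that of a thermal loss of carbon dioxide needing heat and getting only moderate help from the aryl group.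

Now we walk along the path with the calculation in hand. From here on, the level is B3LYP-D3(BJ)/def2-SVP in the gas phase and the energies are given in electronic energy, unless something else is named; a barrier is counted from the minimum at the reactant end of the path. By bond order is meant the Wiberg bond order in the IAO basis. Our eyes go to C8-C1 and C7-O6. 24% into the stretch of the path in which the bonds change, the electronic energy at B3LYP-D3(BJ)/def2-SVP in the gas phase stands at 27.2 kcal/mol above the minimum at the reactant end of the path; C8-C1 is 1.56 Å long (bond order 0.90), C7-O6 is 1.88 Å long (0.65).

Do C7-O6 and C8-C1 change at once or in turn? The blind forecast that C7-O6 would change before C8-C1 along the path holds: along the path C7-O6 changes before C8-C1. C7-O6 reaches half of its change at 40% of the stretch of the path in which the bonds change, and C8-C1 reaches half of its change at 62% of that stretch. As for the shape of the path as a whole, the blind forecast that the path would run in one stage holds: the path runs in one stage.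

Where on this stretch does the transition state lie? The transition state comes at 54% of the stretch of the path in which the bonds change. The blind forecast that the transition state would be central holds: judged by how far the bond changes have come, the transition state is central. At the transition state, C7-O6 is further along than C8-C1.

How high does it stand? The calculation gives a barrier in electronic energy above the minimum at the reactant end of the path at B3LYP-D3(BJ)/def2-SVP in the gas phase that comes to 37.2 kcal/mol. Beside it stands a barrier in electronic energy above the minimum at the reactant end of the path at ωB97M-V/def2-TZVP//B3LYP-D3(BJ)/def2-SVP in the gas phase that comes to 42.5 kcal/mol. The blind forecast of 40.0 kcal/mol for the barrier in electronic energy above the minimum at the reactant end of the path at B3LYP-D3(BJ)/def2-SVP in the gas phase came out 2.8 kcal/mol too high.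

Then we read C8-C1 and C7-O6 once more. 98% into the stretch of the path in which the bonds change, the electronic energy at B3LYP-D3(BJ)/def2-SVP in the gas phase stands at 19.1 kcal/mol above the minimum at the reactant end of the path; C8-C1 is 2.38 Å long (bond order 0.08), C7-O6 is 2.47 Å long (0.02). At 98% of that stretch the path is not yet at its end: the energy there lies 17.8 kcal/mol above the minimum at the product end of the path. The step has a reaction energy in electronic energy between the minima at the two ends of the path at B3LYP-D3(BJ)/def2-SVP in the gas phase that comes to 1.3 kcal/mol.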